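`C[Se@@:6](=[O:4])[CH2:7][CH2:1]c1cccc(Cl)c1`

A: Start with the bonds: H1-O4 forms, H1-C1 breaks and C7-Se6 breaks. The reaction itself is `C[Se@@:6](=[O:4])[CH2:7][CH2:1]c1cccc(Cl)c1>>C[Se:6][OH:4].Clc1cccc([CH:1]=[CH2:7])c1`.

B: The step drawn here, read from left to right, is a selenoxide syn elimination.

A: Read the left side first. Se6 carries a methyl group, O4 and C7. C7 is a methylene carbon joined to C1, and C1 carries H1 and a chlorophenyl ring.

B: And the right side? Which atoms end up where?

A: Two molecules stand there. In `C[Se:6][OH:4]` the former H1 is bonded to O4, O4 stays on Se6 with their double bond now a single bond, and Se6 keeps its methyl group. In `[CH2:7]=[CH:1]c1cccc(Cl)c1` C1 and C7 are joined by a double bond, and the chlorophenyl ring stays on C1.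

B: So H1 travels from C1 to O4, and C7 parts from Se6 in the same step. Before I ask for numbers, what are their terms?

A: Unless something else is named, an energy here is an electronic energy at B3LYP-D3(BJ)/def2-SVP in the gas phase, and a barrier is counted from the minimum at the reactant end of the path. Also, the bond orders are of Wiberg's kind, in the IAO basis.

B: Where does the transition state lie?

A: The transition state comes at 40% of the stretch of the path in which the bonds change. The path runs in one stage. At that point, look at H1-O4, H1-C1 and C7-Se6. 40% into the stretch of the path in which the bonds change, the electronic energy at B3LYP-D3(BJ)/def2-SVP in the gas phase stands at 18.3 kcal/mol above the minimum at the reactant end of the path; H1-O4 is 1.28 Å long (bond order 0.41), H1-C1 is 1.34 Å long (0.47), C7-Se6 is 2.37 Å long (0.54).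

B: How high is the climb?

A: The calculation gives a barrier of 18.3 kcal/mol in electronic energy above the minimum at the reactant end of the path at B3LYP-D3(BJ)/def2-SVP in the gas phase. Beside it stands a barrier of 24.7 kcal/mol in electronic energy above the minimum at the reactant end of the path at ωB97M-V/def2-TZVP//B3LYP-D3(BJ)/def2-SVP in the gas phase.

B: How far have the bond changes come at that point?

A: Judged by how far the bond changes have come at the transition state, 45% on average (under 40% early, over 60% late), the transition state is central; the per cent of the stretch says where it lies on the way, which is another measure.

B: Do H1-C1 and H1-O4 change together, or one after the other?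

A: Along the path H1-C1 and H1-O4 change together.

B: And at the transition state, which of those two has come further?

A: At the transition state, H1-C1 and H1-O4 are about equally far along.

B: Where on the path does C7-Se6 reach its midpoint?

A: C7-Se6 is half changed at 45% of the stretch of the path in which the bonds change.

B: What do H1-O4 and C7-Se6 look like further on?

A: Take H1 and O4 again, and then C7 and Se6. 96% into the stretch of the path in which the bonds change, the electronic energy at B3LYP-D3(BJ)/def2-SVP in the gas phase stands at 0.1 kcal/mol below the minimum at the reactant end of the path; H1-O4 is 0.98 Å long (bond order 0.82), H1-C1 is 2.01 Å long (0.05), C7-Se6 is 2.87 Å long (0.10). The point at 96% of that stretch is not the path's end: its energy stands 6.1 kcal/mol above the minimum at the product end of the path. The calculation finds a reaction energy in electronic energy between the minima at the two ends of the path at B3LYP-D3(BJ)/def2-SVP in the gas phase that comes to -6.2 kcal/mol.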